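`COC(=O)[CH:8]=[N+:5]=[N-:3].C[C:1]#[C:9]c1ncco1`

Five atoms make up the ring in which the bonds change: C8, N5 and N3 from the diazo compound, C1 and C9 from the alkyne. The reaction as drawn is `COC(=O)[CH:8]=[N+:5]=[N-:3].C[C:1]#[C:9]c1ncco1>>COC(=O)[C@@H:8]1[N:5]=[N:3][C:9](c2ncco2)=[C:1]1C`. As drawn, from left to right, this step is a 1,3-dipolar cycloaddition of a diazo compound to an alkyne.

Take the left side of the drawing. C8 carries the ester group and one hydrogen, and it is joined to N5, the middle nitrogen of the diazo unit. N3 is the end nitrogen. Formal charges sit on these two, plus on N5 and minus on N3. In the alkyne, C1 carries the methyl group and C9 carries the oxazole ring, through the ring carbon between its oxygen and its nitrogen.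

Now the right side. Two bonds form, C8-C1 and N3-C9, and they close the ring. C8-N5 drops to a single bond. C1 and C9 are triple bonded on the left and double bonded on the right. The new ring is drawn with a double bond between the two nitrogens, and it has no formal charges. C8 still holds its hydrogen and its ester group, and the methyl group and the oxazole ring stay where they were.

The drawing leaves two things open for anyone planning this ring closure: how high the barrier is, and where on the path the transition state lies. Two conventions come in here. First, energies are given in electronic energy at B3LYP-D3(BJ)/def2-SVP in the gas phase and a barrier is counted from the complex of the two partners, unless something else is named. Second, bond orders are Wiberg bond orders in the IAO basis.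

Start with the distances C8-C1 and N3-C9 on the climb. At 24% of the stretch of the path in which the bonds change, the electronic energy at B3LYP-D3(BJ)/def2-SVP in the gas phase is 25.2 kcal/mol above the complex of the two partners, with C8-C1 at 2.37 Å (bond order 0.19), N3-C9 at 2.36 Å (0.17).

Where does the transition state lie? The transition state lies at 34% of the stretch of the path in which the bonds change.

How high is it? The climb comes out as a barrier of 26.4 kcal/mol above the complex of the two partners, in electronic energy at B3LYP-D3(BJ)/def2-SVP in the gas phase. Beside it stands a barrier of 27.5 kcal/mol above the complex of the two partners, in electronic energy at ωB97M-V/def2-TZVP//B3LYP-D3(BJ)/def2-SVP in the gas phase.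

How far have the two forming bonds come at the transition state? The two forming bonds have made 28% of their change in bond order at the transition state, on average: by that measure (under 40% early, over 60% late) it is early; where it lies on the way, in per cent of the stretch, is another measure. In the calculation, along the path the bonds change in one stage.

Then look again at C8-C1 and N3-C9, on the way down. At 73% of the stretch of the path in which the bonds change, the electronic energy at B3LYP-D3(BJ)/def2-SVP in the gas phase is 1.0 kcal/mol above the complex of the two partners, with C8-C1 at 1.74 Å (bond order 0.84), N3-C9 at 1.88 Å (0.75). At 73% of that stretch the path is not yet at its end: the energy there lies 36.8 kcal/mol above the minimum at the product end of the path. The calculation gives a reaction energy that comes to -35.8 kcal/mol between the minima at the two ends of the path, in electronic energy at B3LYP-D3(BJ)/def2-SVP in the gas phase.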